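Which bonds have to be made and broken in `C(c1cn2c(ccc(-c3ccccn3)c2)n1)(=O)N(c1con[c:3]1)C[CH:8]=[CH2:6]>>c1c(cn2cc(C(N3C[CH:8][CH2:6][c:3]4nocc34)=O)nc2c1)-c1ccccn1`? C6-C3 forms, and it is the one new bond as drawn. No bond breaks. C6-C8 drops to a single bond.

The step is an attack of an aryl radical on an allyl group that makes a six-membered ring.

What surrounds the reacting atoms? C3 belongs to a five-membered ring that holds one oxygen and one nitrogen. It is bonded to that ring nitrogen, carries no hydrogen and bears the open valence. Its other neighbour in the ring carries the amide nitrogen. A methylene on the amide nitrogen links it to C8, and C6 is the terminal methylene of the allyl group. The carbonyl on the same nitrogen joins a fused ring system, which carries a further nitrogen-containing ring. In the product, C6 is bonded to C3 and the open valence sits on C8.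

How far apart are C6 and C3 in the transition structure, and how does C6-C8 compare there with the two sides of the step? In the reactant, the allyl group has a C6-C8 length of 1.32 Å at the path's reactant end. The transition state shows a C6-C3 separation of 2.31 Å in the transition state and C6-C8 at 1.35 Å in the transition structure. The product has C6-C3 at 1.49 Å at the product end and C6-C8 at 1.49 Å at the path's product end.

What does reaching this transition state cost? For the energies, the zero is the minimum at the start of the path, with gas-phase electronic energy. A neural network potential named OrbMol v2 produced the energies and coordinates. The computation finds a barrier that comes to 4.5 kcal/mol. A single starting conformer lies behind the barrier.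

And how do the two sides of the step stand in energy? The ring closure carries a -42.1 kcal/mol reaction energy between the two end minima. The potential was trained to match ωB97M-V in def2-TZVPD.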